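`O=[S@@:8]1[CH2:1][CH:2]=[CH:4][CH2:5][O:6]1>>O=[S:8]=[O:6].[CH2:1]=[CH:2][CH:4]=[CH2:5]`

`O=[S@@:8]1[CH2:1][C:2](c2ccccc2Cl)=[CH:4][CH2:5][O:6]1>>O=[S:8]=[O:6].Clc1ccccc1[C:2](=[CH2:1])[CH:4]=[CH2:5]`

As drawn, from left to right, either reaction is a retro-hetero-Diels-Alder loss of sulfur dioxide from a sultine to a diene.

The reacting core stays the same in the hydrogen member and the 2-chlorophenyl member. Each reactant is a six-membered ring of S8, C1, C2, C4, C5 and O6, and the ring closes through the bond between O6 and S8. S8 is a stereocentre as drawn and carries an oxygen outside the ring, while a double bond joins C2 and C4. In both reactions, two bonds break, C1-S8 and C5-O6, and no new bond forms. Among the atoms that stay joined, C1-C2 rises to a double bond, C4-C5 rises to a double bond, O6-S8 rises to a double bond, and C2-C4 drops to a single bond. The one group that is changed sits on C2: a hydrogen atom in the hydrogen member, a 2-chlorophenyl group in the 2-chlorophenyl member. C2 itself neither forms nor breaks a bond as drawn; it stands next to C1, an atom whose bond to S8 breaks. Each reaction gives sulfur dioxide, which holds S8 and O6. The second product is butadiene for the hydrogen member and butadiene bearing the 2-chlorophenyl group on C2 for the 2-chlorophenyl member.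

The numbers compared are electronic energies in the gas phase; the zero of both barriers is the reactant at its lowest located minimum; no lower barrier is named where the two lie within 1.0 kcal/mol; no structure is optimised anew for either level: the geometries are those of B3LYP-D3(BJ)/def2-SVP.

At B3LYP-D3(BJ)/def2-SVP, the hydrogen member has a barrier of 21.5 kcal/mol and the 2-chlorophenyl member one of 19.6 kcal/mol, a gap of 1.9 kcal/mol with the 2-chlorophenyl member as the lower.

For the hydrogen member the barrier at B3LYP-D3(BJ)/def2-TZVP is 16.7 kcal/mol, for the 2-chlorophenyl member it is 15.2 kcal/mol: the 2-chlorophenyl member has the lower one, by 1.5 kcal/mol.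

The barriers move by -4.8 kcal/mol for the hydrogen member and by -4.4 kcal/mol for the 2-chlorophenyl member between B3LYP-D3(BJ)/def2-SVP and B3LYP-D3(BJ)/def2-TZVP; the gap between the two, counted as the 2-chlorophenyl member's barrier less the hydrogen member's, changes from -1.9 kcal/mol to -1.5 kcal/mol, by 0.4 kcal/mol.

For the 240 pairs counted in this class, which 221 reactions make up, the sizes of the moves have these medians: 4.4 kcal/mol for a barrier, 0.3 kcal/mol for a gap; for eight of ten gaps the move is 1.0 kcal/mol or less; the order that is called at B3LYP-D3(BJ)/def2-SVP, in 117 pairs, stands at B3LYP-D3(BJ)/def2-TZVP in 105, is turned round in none and is too close to call in 12; the count holds this pair too.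

Should a further pair of this class come up, take the gap at B3LYP-D3(BJ)/def2-SVP as the estimate of the gap at B3LYP-D3(BJ)/def2-TZVP, usually to within 1.0 kcal/mol; a barrier by itself moves by 4.4 kcal/mol in the median, at least twice as far as a gap (0.3 kcal/mol); how true either level is lies outside these numbers.

For this pair the gap's move is 0.4 kcal/mol: within the 1.0 kcal/mol of eight in ten; and the order stands: the lower barrier is the 2-chlorophenyl member's at B3LYP-D3(BJ)/def2-SVP and at B3LYP-D3(BJ)/def2-TZVP.

How often such an estimate holds was counted on some computed cases of the class; for further cases it may hold less often.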